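Student: How do I think through this step, `COc1c(OC)cc(cc1OC)[C:8](=[CH2:6])/C(=C/c1ccc(cc1)OC)C.C1C[CH:5]CCC1>>c1c(OC)c(OC)c(cc1[C:8]([CH2:6][CH:5]1CCCCC1)/C(C)=C/c1ccc(OC)cc1)OC`, from the drawn structures alone?

Tutor: Let me give you one pointed question to hold on to: how far apart are C6 and C5 at the transition state? Begin with the drawing. On the left stand the substrate and the cyclohexyl radical, whose radical centre is C5. On the right, C5 is bonded to C6, so the one bond that forms is C6-C5, and the drawing shows none that breaks. The change drawn is an attack of a carbon radical at the methylene carbon of a vinyl arene.

Now look at what sits around the reacting atoms. C6 is the methylene carbon, joined by a double bond to C8. C8 carries the ring with three methoxy groups, and its other neighbour is a carbon bearing a methyl group, itself doubly bonded to the carbon that holds the methoxyphenyl ring. In the product, C6-C8 drops to a single bond and C8 is the radical centre.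

That leaves three questions. How close are the two carbons at the saddle point? How much has the double bond changed there? How high is the barrier?

For the geometry, take the double bond of the substrate as your reference: it shows C6-C8 at 1.34 Å at the start of the path. The saddle point has C6-C5 measuring 2.36 Å at the transition state, and beside it a C6-C8 distance of 1.36 Å at the transition state. For comparison, the calculation shows a C6-C5 separation of 1.56 Å at the end of the path, together with C6-C8 measuring 1.51 Å at the product end.

Next come the energies. Here, barriers start from the partners' complex, as gas-phase electronic energy. The neural network potential OrbMol v2 produced both geometries and energies. This addition faces a 7.4 kcal/mol barrier. And where does the step finish? The computation shows a reaction energy of -27.8 kcal/mol between the minima at either end. The barrier is counted from one arrangement and conformer of the partners, and a lower one is not ruled out. The potential approximates ωB97M-V/def2-TZVPD.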